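How far apart are the barriers of this step in two kinds of calculation, and what do I allow for on a next step of its kind?

Start with what sits at the reacting atoms in `C=[C:1]=[CH2:5].C=N[CH2:7][NH2:9]>>[H]/[N:9]=[CH:7]/N=C.C=[CH:1][CH3:5]`: on the left stand allene, whose central carbon C1 is flanked by the methylene end C5 and a second methylene end, and a molecule whose carbon C7 carries two nitrogens, the amino nitrogen N9 and an imine nitrogen with its own methylene end. The steps classed with this one are steps that start from two molecules, taken from a public data set and computed anew; they share one pattern of bonds with it: two carbon-hydrogen bonds form, a carbon-hydrogen bond breaks, a hydrogen-nitrogen bond breaks, a carbon-nitrogen single bond becomes a double bond and a carbon-carbon double bond becomes a single bond. Of a structure only the changing bonds, and which of them have an atom in common, decide on membership; 10 non-hydrogen atoms is the largest member's size.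

C7 bears H7 and one further hydrogen, and N9 bears H9 and one further hydrogen. H7 passes from C7 to C1: H7-C7 breaks and C1-H7 forms. H9 passes from N9 to C5: H9-N9 breaks and C5-H9 forms. In the same step, C5-C1 drops to a single bond and C7-N9 rises to a double bond. At the saddle point, C1, C5, H9, N9, C7 and H7 form a ring of six atoms. The new molecules are propene, in which C5 is a methyl group and C1 bears one hydrogen, and an imine in which N9 and C7 each bear one hydrogen.

On geometries from B3LYP-D3(BJ)/def2-SVP throughout: electronic energies in the gas phase, with barriers from the separated molecules. 35.5 kcal/mol at B3LYP/def2-SVP, 29.9 kcal/mol at B3LYP-D3(BJ)/def2-SVP: this step's barrier moves by -5.6 kcal/mol between the two. Over 62 steps of the class, computed alike, that change has a median of -5.6 kcal/mol; its middle eight tenths run from -6.9 kcal/mol to -4.6 kcal/mol: this step lies inside that span. For a next step computed alike expect the barrier at B3LYP-D3(BJ)/def2-SVP within 1.3 kcal/mol of its barrier at B3LYP/def2-SVP plus the class's median: in the class itself that held for eight of ten or more of the steps. This step's own barriers, 35.5 kcal/mol at B3LYP/def2-SVP and 29.9 kcal/mol at B3LYP-D3(BJ)/def2-SVP, differ by 5.6 kcal/mol; adding the median gives 29.9 kcal/mol and leaves 0.0 kcal/mol: within the allowance. This step is one of the 62 steps counted.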